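Which groups sit on the reacting atoms in `[CH:9]#[N+:5][O-:1].COc1ccc(C[C:6]#[CH:8])cc1>>COc1ccc(C[c:6]2[cH:9][n:5][o:1][cH:8]2)cc1`?

The step drawn here, read from left to right, is a 1,3-dipolar cycloaddition of a nitrile oxide to an alkyne.

Start with the nitrile oxide. Its carbon, C9, bears one hydrogen and is joined by a triple bond to N5. N5 carries the formal positive charge and is joined by a single bond to O1, which carries the formal negative charge. This molecule has no other group: three heavy atoms in a chain, with a hydrogen at the carbon end.

What does the alkyne carry? Its triple bond lies between C6 and C8. C8 is the terminal carbon and bears one hydrogen. C6 bears a methylene group, and that methylene links the triple bond to a benzene ring. The ring has a methoxy group at the position opposite the methylene. The benzene ring and the methoxy group lie outside the set of reacting atoms.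

Which bonds are new? Two bonds form. C9-C6 is a new carbon-carbon bond, and it joins the carbon of the nitrile oxide to the alkyne carbon that bears the methylene group. O1-C8 is a new carbon-oxygen bond, and it joins the oxygen to the alkyne carbon that bears the hydrogen.

What becomes of the bonds already present? No bond breaks. C9-N5 and C6-C8, each drawn as a triple bond, become bonds of a new ring.

How are the reacting atoms arranged at the saddle point? There they form a ring of five atoms: O1, N5, C9, C6 and C8.

What is new in the product? It holds a five-membered ring of three carbons, one nitrogen and one oxygen. C9 and C8 each bear a hydrogen, C6 bears the methylene group, and N5 and O1 carry no formal charge.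

Counted from the separated molecules; in this class two molecules meet at the saddle point; all at B3LYP-D3(BJ)/def2-SVP, geometries and harmonic frequencies too, as ideal gases at 298.15 K and 1 atm each.

From electronic to Gibbs free energy a barrier adds three changes: zero-point energy, thermal enthalpy, and entropy times minus the temperature.

This reaction's barrier: 11.3 kcal/mol in electronic energy, 23.7 kcal/mol in free energy; the correction is +12.4 kcal/mol.

The entropy term alone comes to +12.0 kcal/mol: at the saddle point two molecules move as one unit, and free motion has turned into vibration.

In the 118 reactions counted for this class the median correction is +13.4 kcal/mol, four in five from +11.8 kcal/mol to +15.2 kcal/mol; here it lies inside that range.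

Among these reactions a correction of +13.4 kcal/mol brought the electronic barrier to the one in free energy, within a margin of 1.8 kcal/mol, in at least four cases in five.

This reaction's own sum, 24.7 kcal/mol, misses the computed 23.7 kcal/mol by 1.0 kcal/mol: inside the margin.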